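Let us start with what you can read off the drawn structures. The reactant is `C1=[N:2][C@H:7]2[CH2:3][C@H:8]2O1`. You see two fused rings. One is a cyclopropane made of C7, C3 and C8. The other is a five-membered ring that holds the nitrogen N2, an oxygen and an unlabelled carbon between them, doubly bonded to N2. What sits on the reacting atoms? C7 carries N2, C8 carries the ring oxygen, and C3 is a plain methylene group bonded only to C7 and C8.

Now look at the product, `C(O[CH:8]=[CH2:3])=[N+:2]=[CH-:7]`. It is an open chain. Which bonds must go? C3-C7 breaks and C8-C7 breaks, so C7 leaves the cyclopropane and stays attached to N2 alone. As drawn, N2-C7 rises to a double bond, with a positive formal charge on N2 and a negative one on C7. C3-C8 rises to a double bond as well, which leaves a vinyl group on the oxygen. At the saddle point the reacting atoms form a ring of three atoms.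

Two carbon-carbon bonds are given up in one step, and the product is drawn with separated charges. How high is the barrier, then? And how much does the answer move when you change the level of theory? Before any energy, you need the convention: what follows is electronic energy at B3LYP-D3(BJ)/def2-SVP in the gas phase wherever nothing else is named, with each barrier counted from the minimum at the reactant end of the path.

The geometries come from that level. For the step the calculation gives a reaction energy of 44.5 kcal/mol in electronic energy between the minima at the two ends of the path at B3LYP-D3(BJ)/def2-SVP in the gas phase. What happens to the climb when the dispersion term is taken away? Here at B3LYP-D3(BJ)/def2-SVP, in electronic energy, the D3(BJ) dispersion term moves the barrier, counted from the minimum at the reactant end of the path, by 0.8 kcal/mol, which counts as about the same. For the two ends of the path the calculation then gives a reaction energy of 44.4 kcal/mol in electronic energy between the minima at the two ends of the path at B3LYP/def2-SVP//B3LYP-D3(BJ)/def2-SVP in the gas phase.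

Next you change both the functional and the basis set. Which way does the barrier go? The calculation finds that going from B3LYP-D3(BJ)/def2-SVP to M06-2X/def2-TZVP//B3LYP-D3(BJ)/def2-SVP, in electronic energy in the gas phase, raises the barrier, counted from the minimum at the reactant end of the path, by 8.9 kcal/mol. For the two ends of the path this other functional gives a reaction energy of 52.2 kcal/mol in electronic energy between the minima at the two ends of the path at M06-2X/def2-TZVP//B3LYP-D3(BJ)/def2-SVP in the gas phase.

Put the three barriers side by side in your notes: with the saddle point and the minima on both sides kept as optimised at B3LYP-D3(BJ)/def2-SVP, the barrier in electronic energy above the minimum at the reactant end of the path in the gas phase comes to 49.3 kcal/mol at B3LYP/def2-SVP, 57.4 kcal/mol at M06-2X/def2-TZVP and 48.5 kcal/mol at B3LYP-D3(BJ)/def2-SVP.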